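`C[S:4][O:9][CH2:3][C:7]#[C:6]c1ccc(C(F)(F)F)cc1`

One bond has to be made, C6-S4, and one has to be broken, C3-O9, on the way across `C[S:4][O:9][CH2:3][C:7]#[C:6]c1ccc(C(F)(F)F)cc1>>C[S@@:4](=[O:9])[C:6](c1ccc(C(F)(F)F)cc1)=[C:7]=[CH2:3]`. As drawn, from left to right, this step is a [2,3]-sigmatropic rearrangement of a propargylic sulfenate to an allenyl sulfoxide. The reactant is an open chain. A methyl group sits on the sulfur atom S4, and S4 is divalent as drawn, bearing that methyl group and O9. O9 links S4 to the methylene carbon C3 through two single bonds. C3 carries two hydrogens and is joined to the alkyne carbon C7. C7 bears no substituent of its own, and its triple bond leads to C6. C6 bears the aryl group, a benzene ring with the trifluoromethyl group para to the point of attachment. The methyl group stays on S4 and the aryl group stays on C6, and none of their bonds stands among those that change. The new bond C6-S4 joins S4 and C6, two atoms that are unconnected in the reactant. At the saddle point the reacting atoms S4, O9, C3, C7 and C6 form a ring of five atoms. With C3-O9 lost, O9 is bonded to S4 alone, and O9-S4 rises to a double bond. C7-C3 rises to a double bond as well, and C6-C7 is drawn as a triple bond on the left and as a double bond on the right. In the product, C7 carries two double bonds, C3 is a terminal methylene carbon, and S4 bears the methyl group, O9 and C6, drawn with a defined configuration. Geometries from B3LYP-D3(BJ)/def2-SVP; on them electronic energies in the gas phase, barriers from the reactant at its lowest located minimum. -5.4 kcal/mol: by so much this step's barrier moves from B3LYP-D3(BJ)/def2-SVP, 21.3 kcal/mol, to B3LYP-D3(BJ)/def2-TZVP, 15.9 kcal/mol. The 42 steps of its class computed alike show -5.3 kcal/mol in the median for that change, eight of ten between -6.0 kcal/mol and -4.3 kcal/mol: this step lies inside that span. In eight of ten or more of these steps the class's median, added to the barrier at B3LYP-D3(BJ)/def2-SVP, gave the barrier at B3LYP-D3(BJ)/def2-TZVP to within 1.0 kcal/mol: on a next step of the class computed alike allow for that much. On this step itself 21.3 kcal/mol with the median added gives 16.0 kcal/mol, 0.1 kcal/mol from the 15.9 kcal/mol at B3LYP-D3(BJ)/def2-TZVP: within that allowance; with nothing added the two barriers lie 5.4 kcal/mol apart; this step is itself among the 42 steps counted.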